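`CCC[C:2](C1CC1)=[O+:3][BH3-:9]`

This is a ketone with a borane bound to its oxygen, and the place to start is what hangs on each reacting atom. The carbonyl carbon C2 carries a straight propyl chain and a cyclopropyl group, a three-membered ring, and it is double-bonded to O3. O3 bears a positive formal charge and is bound to B9. B9 bears a negative formal charge and holds three hydrogens, and one of them is H9. The reaction as drawn is `CCC[C:2](C1CC1)=[O+:3][BH3-:9]>>CCC[C@@H:2](C1CC1)[O:3][BH2:9]`. The step drawn here, read from left to right, is a hydride shift from boron to carbon in the Lewis adduct of a borane and a carbonyl compound.

Reading the two sides against each other, H9 moves from B9 to C2. One bond forms, H9-C2, and one breaks, B9-H9. C2-O3 drops to a single bond. The hydrogen has to cross from boron to carbon, with O3 the atom between them in the drawing. On the right, the formal charges on O3 and B9 are gone, B9 keeps two hydrogens, and C2 has become a stereocentre with four different groups: the propyl chain, the cyclopropyl ring, the former H9 and O3. The propyl chain and the cyclopropyl ring are drawn unchanged on both sides. A synthetic chemist wants to know what this transfer costs and where the atoms stand along the way.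

A word on how the numbers are counted: energies are given in electronic energy at B3LYP-D3(BJ)/def2-SVP in the gas phase and a barrier is counted from the minimum at the reactant end of the path, unless something else is named. In the same way, bond orders are Wiberg bond orders in the IAO basis and charges are IAO charges. Along the path the bonds change in one stage.

How high is the climb from the adduct? The calculation puts it at a barrier of 15.8 kcal/mol at B3LYP-D3(BJ)/def2-SVP in the gas phase, in electronic energy, above the minimum at the reactant end of the path. Beside that stands a barrier of 13.8 kcal/mol at ωB97M-V/def2-TZVP//B3LYP-D3(BJ)/def2-SVP in the gas phase, in electronic energy, above the minimum at the reactant end of the path.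

Where does the transition state lie? 10% of the stretch of the path in which the bonds change lies before the transition state. Early or late is judged here by the bond orders: on average the two forming and breaking bonds have come 11% of their way at the transition state (early under 40%, late over 60%), which makes it early; the place on the way, in per cent of the stretch, is a second measure.

The atoms to watch are H9 and its two neighbours, C2 and B9. The point at 10% of the stretch of the path in which the bonds change has an electronic energy at B3LYP-D3(BJ)/def2-SVP in the gas phase of 15.8 kcal/mol above the minimum at the reactant end of the path, with 1.99 Å for H9-C2 (bond order 0.09), 1.25 Å for B9-H9 (0.84).

Where do H9-C2 and B9-H9 stand in the closing part of that stretch? The point at 96% of that stretch has an energy of -6.0 kcal/mol, with 1.12 Å for H9-C2 (bond order 0.86), 1.99 Å for B9-H9 (0.05). The point at 96% of that stretch is not the path's end: its energy stands 22.1 kcal/mol above the minimum at the product end of the path. For the step as a whole, the calculation has a -28.1 kcal/mol reaction energy at B3LYP-D3(BJ)/def2-SVP in the gas phase, in electronic energy, between the minima at the two ends of the path.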